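`C/[N+:6]([CH2-:9])=[CH:7]\c1ccc(F)cc1.C[C:8]#[C:5]Br`

The ring of atoms in which the bonds change has five members, C9, N6 and C7 from one molecule and C5 and C8 from the other, in the reaction `C/[N+:6]([CH2-:9])=[CH:7]\c1ccc(F)cc1.C[C:8]#[C:5]Br>>C[N:6]1[CH2:9][C:5](Br)=[C:8](C)[C@@H:7]1c1ccc(F)cc1`. The step drawn here, read from left to right, is a 1,3-dipolar cycloaddition of an azomethine ylide to an alkyne.

The ylide is a chain of three atoms, with a formal positive charge on N6 and a formal negative charge on C9. C9 is a methylene end with two hydrogens. C7 is joined to N6 by a double bond and carries one hydrogen and a para-fluorophenyl ring. A methyl group sits on N6. The alkyne is a short one: C8 and C5 share a triple bond, C8 carries a methyl group, and C5 carries bromine.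

The product side is a single neutral molecule, a five-membered ring with N6 as its one nitrogen. Two bonds form, C7-C8 and C9-C5. C7-N6 drops to a single bond, and C8-C5 drops to a double bond. Neither of these two comes apart, and the drawing has no bond that breaks outright. The formal charges on N6 and C9 are gone on the product side.

The pairing as drawn joins the methyl-bearing alkyne carbon to the aryl-bearing carbon of the ylide, and the bromine-bearing alkyne carbon to the methylene end. C7 is a stereocentre in the product, drawn as one configuration, and neither starting molecule has a stereocentre.

The level is B3LYP-D3(BJ)/def2-SVP in the gas phase, for geometries and harmonic frequencies too; for both reaction energies the reactant side's energy is taken off the product side's: a difference between the separate, relaxed molecules of the two sides; the class is one in which two molecules become one. A correction of +4.2 kcal/mol leads from this step's reaction energy of -90.9 kcal/mol in electronic energy to -86.7 kcal/mol with zero-point energy. The correction is a change in zero-point energy, the energy that every vibration keeps even at absolute zero: where two molecules join, part of their translation and rotation turns into new vibrations, which add to the product side's zero-point energy. Across all classes, over 22,029 computed steps in which two molecules become one (none larger than 28 non-hydrogen atoms), the corrections centre on a median of +4.5 kcal/mol, with four in five between +3.4 kcal/mol and +5.6 kcal/mol; without a class to go by, the estimate is the electronic reaction energy plus 4.5 kcal/mol, give or take 1.1 kcal/mol. That margin comes from the classes counted, most of them cycloadditions, and holds less often outside them. Counting this class alone, 482 steps give a median correction of +4.8 kcal/mol, four in five between +4.2 kcal/mol and +5.8 kcal/mol; the step told here stands at the lower end of that range. For a further step of the class: add 4.8 kcal/mol to its electronic reaction energy to obtain the one with zero-point energy; margin 1.0 kcal/mol, that range's farthest reach from its median; neither margin says how accurate a reaction energy is at this level: each measures the spread of the correction. On this step, by the count of molecules alone, -90.9 kcal/mol plus 4.5 kcal/mol gives -86.4 kcal/mol, 0.3 kcal/mol from the computed -86.7 kcal/mol: inside the count's margin of 1.1 kcal/mol. The class's rule yields -90.9 kcal/mol plus 4.8 kcal/mol, that is -86.1 kcal/mol, and leaves 0.6 kcal/mol to the computed -86.7 kcal/mol: inside the class's margin of 1.0 kcal/mol; of the two the rule by the count of molecules lands nearer.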